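`C[C@@H:2]1[C:5](=O)[CH:8]=[C:9]1C1CCC1>>C/[CH:2]=[C:9](/C1CCC1)[CH:8]=[C:5]=O`

`C[C@@H:2]1[C:5](=O)[CH:8]=[C:9]1c1c(F)c(F)c(F)c(F)c1F>>C/[CH:2]=[C:9](/c1c(F)c(F)c(F)c(F)c1F)[CH:8]=[C:5]=O`

The two reactions shown share their class: either one, taken from left to right as drawn, is an electrocyclic ring opening of a cyclobutenone to a vinylketene.

Both reactions share one core on the left-hand side: a ring of four carbons, C2, C5, C8 and C9, with a methyl group and a hydrogen on C2, a carbonyl oxygen on C5, a hydrogen on C8, and a double bond between C8 and C9. The cyclobutyl member carries a cyclobutyl group on C9 of that ring, and the pentafluorophenyl member carries a pentafluorophenyl group there. On the right-hand side of each stands the open-chain vinylketene, and the ring of C2, C5, C8 and C9 is gone. The changes are the same in both members. C5-C2 breaks. C5-C8 rises to a double bond, and C5 now has a double bond on each side, one to C8 and one to its oxygen. C9-C2 rises to a double bond. C8-C9 drops to a single bond. The one group changed from member to member is the substituent on C9. On both sides of the reaction it is attached directly to C9, an atom whose bonds change. On the left-hand side C9 is also next to C2, one end of the bond that breaks.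

For both members the reaction energy is taken between the reactant and the product, each at its lowest located minimum, right-hand side less left-hand side; lower means more negative or less positive, and a lower member is named only where the two differ by more than 1.0 kcal/mol; the four reaction energies are electronic energies, computed for the gas phase; the structures of reactants and products were optimised once, at B3LYP-D3(BJ)/def2-SVP, and both levels use them. At B3LYP/def2-SVP the cyclobutyl member shows a reaction energy of -0.4 kcal/mol, the pentafluorophenyl member one of 1.1 kcal/mol: a difference of 1.5 kcal/mol, and the cyclobutyl member lies lower. Taken at B3LYP-D3(BJ)/def2-SVP, the reaction energy is -1.3 kcal/mol in the cyclobutyl member's case and 0.5 kcal/mol in the pentafluorophenyl member's, so that the cyclobutyl member lies 1.8 kcal/mol lower. Subtracting the cyclobutyl member's reaction energy from the pentafluorophenyl member's gives the energy of a formal exchange: the pentafluorophenyl member's reaction forwards, the cyclobutyl member's backwards. The shifts from B3LYP/def2-SVP to B3LYP-D3(BJ)/def2-SVP are -0.9 kcal/mol (the cyclobutyl member) and -0.6 kcal/mol (the pentafluorophenyl member); the difference between the two changes by 0.3 kcal/mol, from +1.5 kcal/mol to +1.8 kcal/mol. For this class the count runs over 350 pairs, which draw on 307 reactions: signs aside, the median is 0.6 kcal/mol for a reaction energy's shift and 0.4 kcal/mol for a difference's change, and 0.8 kcal/mol bounds the change in eight pairs out of ten; 253 pairs can be ranked at B3LYP/def2-SVP, and at B3LYP-D3(BJ)/def2-SVP the ranking is unchanged in 238, reversed in none and lost, as too close, in 15; that count includes this pair. Given a further pair from this class, take the difference at B3LYP-D3(BJ)/def2-SVP to be its value at B3LYP/def2-SVP: within 0.8 kcal/mol of that value eight times out of ten; of the 253 ranked pairs the ranking survives in 238; the 0.4 kcal/mol of a difference compares with 0.6 kcal/mol for a reaction energy on its own: larger, though not double; the counts compare one setting with the other and give no verdict on either level. This pair's own difference changes by 0.3 kcal/mol between the two settings, within the rule's 0.8 kcal/mol; the ranking is the same both times: the cyclobutyl member lies lower at B3LYP/def2-SVP and at B3LYP-D3(BJ)/def2-SVP.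

How often such an estimate holds was counted on some computed cases of the class; for further cases it may hold less often.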